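The forecaster thought first of the electron-poor ring of the substrate and of the double bond in the norbornene. The forecaster was shown the structures, the changing bonds, the method and the questions, but no number. The drawing it had in front of it was this: `[n:10]1[c:3](-c2ccc(C(N[C@H]3CC=C(C3)C(NOC)=O)=O)cc2)[n:6][n:4][c:2]([n:7]1)C.[C@@H]12CC[C@H](C2)[CH:5]=[CH:9]1>>[N:6]1=[N:4][C@:2]2([C@H:9]3[C@@H:5]([C@:3]1(c1ccc(cc1)C(N[C@H]1CC=C(C1)C(=O)NOC)=O)[N:10]=[N:7]2)[C@@H]1CC[C@H]3C1)C`.

Read left to right, the step is a cycloaddition of an alkene to a tetrazine, as far as the bicycle that still holds nitrogen.

Reading the drawing as a bench chemist reads it, C2 carries the methyl group and C3 carries the aryl ring. C5 and C9 are the two alkene carbons of the norbornene. Two bonds form, C3-C5 and C2-C9. In the product C5-C9 turns into a single bond, and the ring nitrogens remain in the bicycle as the N10-N7 and N4-N6 double bonds.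

The forecaster expected both new bonds to form in one transition state. It reasoned that the low-lying acceptor orbital of the ring should favour an early transition state with long forming bonds. Then it turned to the two ends of the ring. The forecaster expected only a slight difference between them, given a nearly symmetric alkene. It judged the methyl-bearing carbon to be the less hindered end and expected the bond at C2 to run slightly ahead of the bond at C3. It reasoned that the aryl group would keep its conjugation with the ring a little longer that way.

On the energy, the forecaster reasoned that a count from the separate molecules would carry no entropy penalty. It thought attraction between the two partners would pull the barrier down. It judged norbornene only moderately reactive, and it thought the methyl group would slightly deactivate the ring. From these opposing arguments it arrived at a positive barrier.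

Now the calculation.

The origin of both geometries and energies is the neural network potential OrbMol v2. The potential was trained to match ωB97M-V/def2-TZVPD. Geometries and energies both include a correction from a small network taught on similar steps at the potential's target DFT level.

The zero is the separate molecules, with gas-phase electronic energy.

The step has an 8.1 kcal/mol barrier. The blind guess of 8.0 kcal/mol for the barrier lay 0.1 kcal/mol too low. The balance of the whole step is a -28.7 kcal/mol reaction energy between the separated, relaxed molecules of both sides. The barrier is that of one initial conformer.

Next comes the saddle point itself, bond by bond. GFN2-xTB yielded the Wiberg bond orders and the charges. The old alkene bond shows a C5-C9 bond order of 1.52 at the saddle. Around C3, the ring has a C3-N10 bond order of 1.25 and a C3-N6 bond order of 1.21. Around C2, the ring has an N7-C2 bond order of 1.25 and a C2-N4 bond order of 1.22. The two nitrogen-nitrogen bonds come to an N10-N7 bond order of 1.51 and an N4-N6 bond order of 1.56. The two new bonds stand at a C3-C5 bond order of 0.27 and a C2-C9 bond order of 0.30.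

Between the two partners, the substrate has taken up electron density at the transition state, and the norbornene has given up electron density at the transition state.

Last come the distances. The finished adduct has C3-C5 measuring 1.56 Å at the product end and a C2-C9 distance of 1.55 Å at the product end of the path. For the bond at C3, the saddle point has a C3-C5 separation of 2.19 Å at the transition state. The guess of 2.30 Å for C3-C5 turned out 0.11 Å too long. The bond at C2 in that same structure shows C2-C9 measuring 2.15 Å at the transition state. The forecast of 2.22 Å for C2-C9 was 0.07 Å too long.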